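`COC(=O)[C@@]1(NC(C)=O)C[C@H:5]2[CH:6]=[CH:8][C@@H:9]1[C:2](=O)[O:1]2`

The bonds to track are C9-C2 and C5-O1, in this step: `COC(=O)[C@@]1(NC(C)=O)C[C@H:5]2[CH:6]=[CH:8][C@@H:9]1[C:2](=O)[O:1]2>>O=[C:2]=[O:1].COC(=O)[C@@]1(NC(C)=O)C[CH:5]=[CH:6][CH:8]=[CH:9]1`. As drawn, from left to right, this step is a retro-Diels-Alder loss of carbon dioxide from the bicyclic adduct of a 2-pyrone and an alkene. Both of those bonds break, and every bond on the product side joins atoms that were already joined, which leaves no pair of atoms newly bonded. The left side is one molecule, a bicycle with C5 and C9 as its bridgeheads, each bearing one hydrogen. Three two-atom bridges run between them. One bridge is the carbon-carbon double bond between C6 and C8, with C6 on C5 and C8 on C9. The second is the lactone link, with O1 on C5 and C2 on C9; C2 also carries a carbonyl oxygen. The third is a methylene group on C5, joined to an unlabelled ring carbon on C9, and that ring carbon bears a methyl ester group and an acetamido group. The right side is two molecules. One is carbon dioxide, built from C2, O1 and the carbonyl oxygen. O1-C2 rises to a double bond. The other is a cyclohexadiene. C6-C5 rises to a double bond. C9-C8 rises to a double bond. C8-C6 drops to a single bond. In the cyclohexadiene, C5, C6, C8 and C9 each bear one hydrogen, C5 is bonded to the methylene group, and C9 is bonded to the ring carbon with the ester and acetamido groups. C5 and C9 are drawn as stereocentres on the left and as alkene carbons on the right. Electronic energies in the gas phase are used throughout; one set of geometries, optimised at B3LYP-D3(BJ)/def2-SVP, serves both levels; a reaction energy is the difference between the separate, relaxed molecules of the two sides. For this step the calculation gives a reaction energy of -2.4 kcal/mol at B3LYP-D3(BJ)/def2-SVP and of -9.2 kcal/mol at B3LYP-D3(BJ)/def2-TZVP: the reaction energy shifts by -6.8 kcal/mol. Within the class, over 384 counted steps, the median shift is -6.7 kcal/mol and eight of ten fall between -7.5 kcal/mol and -6.2 kcal/mol; this step, one of those counted, lies inside that span. With a further step of this class in hand, take 6.7 kcal/mol off its reaction energy at B3LYP-D3(BJ)/def2-SVP to estimate the one at B3LYP-D3(BJ)/def2-TZVP, allowing 0.8 kcal/mol, as far as that span reaches from the median; the margin is on the shift between the two levels alone, not on how accurate either level is. This step by the rule: -2.4 kcal/mol less 6.7 kcal/mol comes to -9.1 kcal/mol; at B3LYP-D3(BJ)/def2-TZVP the calculation gives -9.2 kcal/mol; 0.1 kcal/mol apart, inside the margin.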